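`CC[C:7]([CH:1]=[CH2:6])=[CH2:9].FC[CH:4]=[O:2]`

Let us draw the ring of six reacting atoms on the board, C6, C1, C7, C9, O2 and C4, and write the whole reaction beside it: `CC[C:7]([CH:1]=[CH2:6])=[CH2:9].FC[CH:4]=[O:2]>>CC[C:7]1=[CH:1][CH2:6][C@@H:4](CF)[O:2][CH2:9]1`. As drawn, from left to right, this step is a hetero-Diels-Alder reaction of a diene with a heterodienophile. C6 and C9 are the two methylene ends of the diene `[CH2:6]=[CH:1][C:7](=[CH2:9])CC`, and C7, which carries the ethyl group, stands next to C9. The heterodienophile `[O:2]=[CH:4]CF` brings in C4 and O2, and C4 carries the fluoromethyl group. Two bonds form, C6-C4 and C9-O2. In the product `CC[C:7]1=[CH:1][CH2:6][C@@H:4](CF)[O:2][CH2:9]1`, C1-C7 rises to a double bond, C6-C1 drops to a single bond, C7-C9 drops to a single bond and C4-O2 drops to a single bond.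

Now we have three questions for the board. How high is the saddle point between these two ends? From where do we count it? And what becomes of the number when we keep the geometries and change the method?

Energies are given in electronic energy at ωB97M-V/def2-TZVP//B3LYP-D3(BJ)/def2-SVP in the gas phase and a barrier is counted from the separated molecules, unless something else is named. For the endo saddle point we then have a barrier that comes to 23.0 kcal/mol above the separated molecules, in electronic energy at ωB97M-V/def2-TZVP//B3LYP-D3(BJ)/def2-SVP in the gas phase.

The two molecules also form a complex on the way in, and that minimum gives us a second starting point. Counting from there, we get a barrier that comes to 26.2 kcal/mol above the complex of the two partners, in electronic energy at ωB97M-V/def2-TZVP//B3LYP-D3(BJ)/def2-SVP in the gas phase. How far apart do the two starting points lie on the level of the geometries themselves? Counted from the complex of the two partners the barrier in electronic energy at B3LYP-D3(BJ)/def2-SVP in the gas phase is 5.9 kcal/mol higher than counted from the separated molecules. Keep basis-set superposition in mind: with a double-zeta basis, partners that sit close use each other's basis functions, so the complex and the saddle point both come out a few kcal/mol too low relative to the separated molecules.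

Let us go back to the separated molecules as our zero and take the second question off the board. What do the other methods give on the same structures? On the geometries optimised at B3LYP-D3(BJ)/def2-SVP, the saddle point's and those of the minima on both sides, the barrier in electronic energy above the separated molecules in the gas phase comes to 16.1 kcal/mol at B3LYP-D3(BJ)/def2-SVP, 22.9 kcal/mol at M06-2X/def2-TZVP, 14.5 kcal/mol at PBE0-D3(BJ)/def2-SVP and 23.0 kcal/mol at ωB97M-V/def2-TZVP. Let us set two of them against the level of the geometries. Going from B3LYP-D3(BJ)/def2-SVP to M06-2X/def2-TZVP//B3LYP-D3(BJ)/def2-SVP, in electronic energy in the gas phase, raises the barrier, counted from the separated molecules, by 6.8 kcal/mol. Going from B3LYP-D3(BJ)/def2-SVP to PBE0-D3(BJ)/def2-SVP//B3LYP-D3(BJ)/def2-SVP, in electronic energy in the gas phase, lowers the barrier, counted from the separated molecules, by 1.6 kcal/mol.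

Where does the step lead once the ring has closed? The step ends with a reaction energy of -23.2 kcal/mol between the minima at the two ends of the path, in electronic energy at ωB97M-V/def2-TZVP//B3LYP-D3(BJ)/def2-SVP in the gas phase. The geometry level has a reaction energy of -21.5 kcal/mol between the minima at the two ends of the path, in electronic energy at B3LYP-D3(BJ)/def2-SVP in the gas phase.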